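In `CC([C:7](N)=[O:6])[C:4](O)([OH:5])[CH2:9]C>>CC([C:7](N)([OH:6])[CH2:9]C)[C:4](O)=[O:5]`, C4 bears two hydroxyl groups and an ethyl group, C7 is the carbonyl carbon of an amide group, and a methyl-bearing carbon links the two. The class of this step gathers steps that start from one molecule, drawn from two public data sets and recomputed at one level, in each of which, as here, a carbon-carbon bond forms, a hydrogen-oxygen bond forms, a carbon-carbon bond breaks, a hydrogen-oxygen bond breaks, a carbon-oxygen single bond becomes a double bond and a carbon-oxygen double bond becomes a single bond. The class takes in which changing bonds share an atom and leaves out all else in a structure; in size the members go up to 10 non-hydrogen atoms. Reactant and product are isomers, with no formal charge on any atom. O5 is one of the two hydroxyl oxygens on C4, and H5 is the hydrogen on O5. C9 is the methylene carbon of the ethyl group, joined to C4 in the reactant and carrying a terminal methyl group. O6 is the carbonyl oxygen on C7, and the amide nitrogen on C7 carries two hydrogens. C4 and C7 are not bonded to each other: the linking carbon, which also bears one hydrogen, stands between them. Two bonds break in this step: C4-C9, which joins the ethyl group to C4, and O5-H5. Two bonds form: C9-C7, which joins the ethyl group to C7, and O6-H5, which places H5 on O6. In the same step, C4-O5 rises to a double bond and C7-O6 drops to a single bond. At the saddle point the reacting atoms form a ring of six atoms, in the sequence C4, O5, H5, O6, C7, C9. The product `C[CH2:9][C:7](N)([OH:6])C(C)[C:4](=[O:5])O` is new in two places: C4 is the carbon of a carboxylic acid group, doubly bonded to O5, and C7 has four single bonds, to an amino group, to the hydroxyl oxygen O6, to the ethyl group and to the methyl-bearing carbon. Measured from the minimum at the reactant end of the path, the two barriers share one level, B3LYP-D3(BJ)/def2-SVP, which also gave geometries and harmonic frequencies; the gas counts as ideal, 1 atm, 298.15 K; in this class one molecule passes through the saddle point. A Gibbs free energy of activation adds to the electronic barrier the changes in zero-point energy, thermal enthalpy and, times minus the temperature, entropy. This step's barrier: 61.9 kcal/mol in electronic energy, 60.0 kcal/mol in free energy; the correction is -1.9 kcal/mol. 162 steps of the class are counted: their median correction is -2.6 kcal/mol, and four of five run from -4.0 kcal/mol to -1.5 kcal/mol; this step's correction lies inside that range. To estimate a further step of this class, take 2.6 kcal/mol off its electronic barrier and expect to be within 1.4 kcal/mol, as for at least four in five counted steps. Checked on this step itself: 59.3 kcal/mol from the rule, 60.0 kcal/mol from the calculation, a distance of 0.7 kcal/mol, inside the margin.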